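The groups next to the metal are read first, from the drawing of the step: `[Cu:2]<-1(<-[CH2:7]=[CH:4]1C[NH:3]c1sc(c(n1)C)C1=NN(C(=S)N)[C@H](c2ccc(Cl)cc2)C1)(<-[P:6](C(C)C)(C(C)C)C(C)C)[B:1]1[O:5]CCO1>>[Cu:2]([C@@H:4]([CH2:7][B:1]1OCC[O:5]1)C[NH:3]c1nc(c(s1)C1=NN([C@@H](C1)c1ccc(cc1)Cl)C(=S)N)C)<-[P:6](C(C)C)(C(C)C)C(C)C`. At the start Cu2 bears triisopropylphosphine and a boryl group. The boryl boron B1 belongs to a dioxaborolane ring, in which O5 is a ring oxygen and an ethylene bridge joins the two oxygens. The third partner on Cu2 is the alkene C4-C7, held side-on through both of its carbons. C7 is a terminal methylene carbon. C4 carries one hydrogen and a methylene group that leads to the secondary amine nitrogen bearing H3. That nitrogen sits on a methylthiazole ring, and the thiazole in turn carries a pyrazoline ring with a thiocarbamoyl group and a chlorophenyl group. What happens here is an insertion of an alkene into a copper-boron bond that leaves copper on the inner carbon. As the drawing has it, C7-B1 forms, and Cu2-B1 and Cu2-C7 break. In the end drawing C4 holds Cu2 through a single bond, and C7 has become a methylene group between C4 and B1. The direction of addition was fixed by the drawing and not chosen by the calculation, and the direction with Cu2 on C7 is not part of this account. No other reactive group of the molecule was examined.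

The drawing leaves several matters open. Does B1 stay on Cu2 up to the top, or has it already left? At which stage does C7 part from the metal? How does the metal hold C4 along the way, and what becomes of the alkene bond? How does the phosphine respond? Does H3 find O5 at any stage? What does the step cost, and what does it give back?

A neural network potential named OrbMol v2 provided both geometries and energies; OrbMol v2 aims to copy ωB97M-V/def2-TZVPD, and a small network trained at this level on like steps corrected energies and geometries alike. The complex was taken as a singlet at all three points.

The boron contact comes first. Cu2-B1 is 2.05 Å at the outset and 2.08 Å at the top. Next come the contacts from the metal to the alkene carbons. Cu2-C7 stands at 1.99 Å at the top, against 2.11 Å at the outset and 2.88 Å at the finish. At the top Cu2-C4 is 2.01 Å; it is 2.20 Å at the outset and 1.97 Å at the finish. The carbon framework and the phosphine follow. At the outset C4-C7 is 1.37 Å, at the top 1.49 Å, at the finish 1.56 Å. Cu2-P6 passes from 2.29 Å at the outset to 2.18 Å at the top and to 2.22 Å at the finish. The new bond is read last among the moving atoms. At the finish C7-B1 comes to 1.56 Å. No length is given for C7-B1 at the saddle, where the method is less sure. One contact far from the metal remains, between the amine hydrogen and the ring oxygen. The distance H3···O5 is 5.3 Å at the outset, 5.4 Å at the top and 2.2 Å at the finish.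

The energies complete the walk. Barriers are counted from the first minimum, as gas-phase electronic energy. The step passes over a 14.6 kcal/mol barrier. The barrier is that of a single initial conformer. The step ends 26.4 kcal/mol below its start, which leaves a return barrier of 41.0 kcal/mol.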